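Begin with the drawing, `C[B:7](C)[C:8](C)(C)[C:9](C1CC1)=[O:6]>>C[B:7](C)[O:6][C:9](C1CC1)=[C:8](C)C`: a dimethylboryl group sits on C8, which carries two methyl groups and is joined to the carbonyl carbon C9, whose oxygen is O6. What must happen can be read from the two ends of the arrow. The B7-O6 bond forms and the B7-C8 bond breaks. C8-C9 rises to a double bond and C9-O6 drops to a single bond.

The second member is `C[B:7](C)[C:8](C)(C)[C:9](=[O:6])CC#N`, and it differs from `C[B:7](C)[C:8](C)(C)[C:9](=[O:6])C1CC1` in one group. That group is a cyclopropyl ring in one member and a cyanomethyl group in the other. It stands on C9, which is bonded to C8 and O6, the two atoms that lose and gain a bond to boron.

What should this one change do to the barrier? The forecaster pictured the electrons of the breaking bond sliding through C8 into the carbonyl, with negative character gathering on C8, C9 and O6. Anything on C9 that withdraws electron density should ease that and lower the barrier. The forecaster judged the cyanomethyl group an inductive acceptor, and it thought the cyclopropyl ring a mild donor. The forecaster concluded that the cyanomethyl member would have the lower barrier, and it guessed a figure for the gap.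

Energies are given in electronic energy at ωB97M-V/def2-TZVP//B3LYP-D3(BJ)/def2-SVP in the gas phase and a barrier is counted from the reactant at its lowest located minimum, unless something else is named. On the direction of the effect, the blind forecast that the cyanomethyl member would have the lower barrier does not hold: the barrier in electronic energy above the reactant at its lowest located minimum at ωB97M-V/def2-TZVP//B3LYP-D3(BJ)/def2-SVP in the gas phase for the cyanomethyl member, 13.8 kcal/mol, is higher than that for the cyclopropyl member, 8.6 kcal/mol. As to the size of the gap, the blind forecast of 1.5 kcal/mol for the gap by which the cyanomethyl member would lie below the other, both barriers taken in electronic energy above the reactant at its lowest located minimum at ωB97M-V/def2-TZVP//B3LYP-D3(BJ)/def2-SVP in the gas phase, came out 6.7 kcal/mol too large. Counted directly between the two members, the barrier in electronic energy above the reactant at its lowest located minimum at ωB97M-V/def2-TZVP//B3LYP-D3(BJ)/def2-SVP in the gas phase of the cyanomethyl member lies 5.2 kcal/mol above that of the cyclopropyl member.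

What, then, differs at the transition state of each member? By bond order is meant the Wiberg bond order in the IAO basis, by charge the IAO charge, at B3LYP-D3(BJ)/def2-SVP. One thing to establish is where each saddle point stands on its path, and here the transition state is central in both members. Then come the bonds at B7 themselves, the place a sceptic looks at once: the two members are about the same in the mean share of their change in bond order that the two forming and breaking bonds have made, the charge on B7 and the charge on C8, all at the transition state.

Where else could a contrast sit? O6 is the atom that receives boron, and the charge on O6 at the transition state of the cyanomethyl member, -0.36 e, is more positive than that at the transition state of the cyclopropyl member, -0.40 e. How evenly do the bonds change in each member? In the calculation, the synchronicity at the transition state of the cyclopropyl member, 0.91, is larger than that at the transition state of the cyanomethyl member, 0.85.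

Where does each step end? For the two products, the reaction energy in electronic energy between the reactant and the product, each at its lowest located minimum at ωB97M-V/def2-TZVP//B3LYP-D3(BJ)/def2-SVP in the gas phase for the cyclopropyl member, -18.6 kcal/mol, is higher than that for the cyanomethyl member, -19.8 kcal/mol.

One question remains for a doubter: what does the method used for the geometries give for the two barriers? The barrier in electronic energy above the reactant at its lowest located minimum at B3LYP-D3(BJ)/def2-SVP in the gas phase for the cyanomethyl member, 14.8 kcal/mol, is higher than that for the cyclopropyl member, 9.2 kcal/mol.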